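How far along its path does the saddle point of this step lie, and where does that place the step among others of its class?

Let us begin at the reactant end of the path, before any bond has started to change, and take the whole step as drawn: `c1ccc(/[CH:5]=[CH:7]/[CH:6]=[CH:4]/COC[CH:3]=[CH2:9])nc1>>c1ccc([C@@H:5]2[CH2:9][C@H:3]3COC[C@@H:4]3[CH:6]=[CH:7]2)nc1`. As drawn, from left to right, this step is an intramolecular Diels-Alder reaction.

At the reactant end there is a single molecule, `[CH2:9]=[CH:3]COC/[CH:4]=[CH:6]/[CH:7]=[CH:5]/c1ccccn1`, and all the carbons that will react belong to it. Walk along it from the pyridine end. The pyridine ring is attached to C5 through the ring carbon next to its nitrogen, so that nitrogen stands two bonds from C5. C5 carries that ring and one hydrogen. C5 is double-bonded to C7, C7 is singly bonded to C6, and C6 is double-bonded to C4. These four carbons, C5, C7, C6 and C4, make up the diene. C7 and C6 each carry one hydrogen and no other group.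

C4, the far end of the diene, carries one hydrogen and a methylene group. That methylene group is bonded to an ether oxygen, and a second methylene group leads from the oxygen to C3. The oxygen therefore stands two bonds from C4 and two bonds from C3. C3 carries one hydrogen and is double-bonded to C9, a bare methylene end. The chain of three atoms thus ties the diene to its alkene within the one molecule.

Now the changes. Two bonds form in this step: C4-C3 joins the tethered end of the diene to the tethered alkene carbon, and C5-C9 joins the pyridine-bearing carbon to the methylene end. No bond breaks outright. C3-C9 drops to a single bond, as do C4-C6 and C7-C5, while C6-C7 rises to a double bond.

The product is `[CH:7]1=[CH:6][C@H:4]2COC[C@@H:3]2[CH2:9][C@H:5]1c1ccccn1`. Its carbocycle has six ring atoms: C5, C9, C3, C4, C6 and C7. Its second ring has five ring atoms: C3, C4, the two methylene carbons and the oxygen. The two rings share C3 and C4. C5 keeps the pyridine ring, and C9 is now a methylene group between C5 and C3.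

Counted from the minimum at the reactant end of the path, the energies are electronic, at B3LYP-D3(BJ)/def2-SVP in the gas phase; how far a bond has come is measured by the share made of its change in Wiberg bond order from end to end of the path. The step has a barrier of 17.2 kcal/mol and a reaction energy of -31.6 kcal/mol. At the saddle point C4-C3 measures 2.12 Å (bond order 0.39) and C5-C9 measures 2.33 Å (bond order 0.33). There the two forming bonds have come 37% of their way on the mean; in its class, 166 steps computed alike, the median is 35% and eight of ten lie between 33% and 38%: this step lies at the upper edge of that span. These steps split at their median reaction energy, -36.3 kcal/mol: the more downhill half has its saddle points at a median of 34%, the other half at 37%: in this class the bonds have come less far at the saddle points of the more downhill steps; this step is of the less downhill half. Three classes, computed alike and ordered by their median reaction energies, each with that median and, behind it, the median of how far the bonds have come at its saddle points: this step's class, 166 steps: -36.3 kcal/mol, 35%; a cycloreversion of a primary ozonide to a carbonyl oxide and a carbonyl compound, 32 steps: -10.1 kcal/mol, 54%; a [2+2] cycloreversion of a beta-lactam to an alkene and an isocyanate, 34 steps: +13.8 kcal/mol, 66%.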